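The ring in which the bonds change is the ring of five reacting atoms at the saddle point of `C[C:6]#[N+:5][O-:7].C/[CH:9]=[CH:3]\Cl>>C[C:6]1=[N:5][O:7][C@H:3](Cl)[C@@H:9]1C`, and it runs C6, N5, O7, C3, C9 and back to C6. Three of these atoms come from the nitrile oxide `C[C:6]#[N+:5][O-:7]`: C6 carries a methyl group and is triple-bonded to N5, and N5, with a formal positive charge, is single-bonded to O7, with a formal negative charge. The other two come from the alkene `C/[CH:9]=[CH:3]\Cl`: C9 carries a methyl group and one hydrogen, C3 carries the chlorine and one hydrogen, and the two are joined by a double bond, with the methyl group and the chlorine drawn on the same side of it.

The labels across the arrow tell which ends meet. C6 meets C9, so the carbon end of the three-atom chain joins the alkene carbon that bears the methyl group; O7 meets C3, so the oxygen end joins the carbon that bears the chlorine. Two bonds form, C6-C9 and O7-C3, and they close the ring of the product `C[C:6]1=[N:5][O:7][C@H:3](Cl)[C@@H:9]1C`. C6-N5 drops to a double bond and C9-C3 drops to a single bond. N5-O7 is drawn single on both sides of the arrow, and the formal charges on N5 and O7 are gone in the product. No bond is drawn as broken, and every atom of both partners ends up in the one product. C3 and C9 are stereocentres there, each drawn with a defined configuration.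

Each number in a solvent rests on single points at the gas-phase geometries, in electronic energy at B3LYP-D3(BJ)/def2-SVP, and is set against the gas phase; the barrier is counted from the complex of the two partners; up to 0.5 kcal/mol counts as about the same. The step has a barrier of 19.2 kcal/mol in the gas phase in the calculation. The carbon-chlorine bond stands intact from reactant to product as drawn. For acetonitrile, the conductor-like model lowers the barrier by 0.4 kcal/mol; SMD lowers it by 0.7 kcal/mol: the first counts as about the same as in the gas phase. For toluene, the conductor-like model lowers the barrier by 0.2 kcal/mol; SMD raises it by 0.1 kcal/mol: both count as about the same as in the gas phase. In the conductor-like model the barrier comes out about the same in acetonitrile and in toluene: 0.2 kcal/mol apart. By charge is meant the IAO charge. The labelled atoms are C6, N5 and O7 of the nitrile oxide and C9 and C3 of the alkene, and at them C6-C9 and O7-C3 form, C6-N5 drops to a double bond and C9-C3 drops to a single bond. At the transition state the labelled atoms bear 0.15 e less charge, signs aside, than at the reactant end of the path. Of every 100 steps computed alike whose labelled atoms bear over 0.10 e less charge, signs aside, at the transition state, acetonitrile in the conductor-like model lowers the barrier in 31, leaves it about the same in 36 and raises it in 33: this step is one of the 36 with about the same barrier; in SMD acetonitrile lowers this step's barrier.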